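`c1ccc([C:9]#[N+:7][CH2-:6])cc1.COCC[C:8]#[CH:4]>>COCC[C:8]1=[CH:4][C:9](c2ccccc2)=[N:7][CH2:6]1`

`c1ccc([C:9]#[N+:7][CH2-:6])cc1.COC(=O)OC[C:8]#[CH:4]>>COC(=O)OC[C:8]1=[CH:4][C:9](c2ccccc2)=[N:7][CH2:6]1`

The two reactions shown share their class: either one, taken from left to right as drawn, is a 1,3-dipolar cycloaddition of a nitrile ylide to an alkyne.

The single change between the two reactions lies in one group of the alkyne: the methoxymethyl member carries a methoxymethyl group where the methoxycarbonyloxy member carries a methoxycarbonyloxy group. Two molecules stand on the left-hand side of each reaction. One is the nitrile ylide common to both members: a phenyl ring on C9, C9 triply bonded to N7, and N7 joined to the methylene carbon C6, with a formal positive charge on N7 and a formal negative charge on C6. The other is a terminal alkyne, with C4 bearing hydrogen and C8 bearing a methylene group. One molecule stands on the right-hand side, with a five-membered ring of C4, C8, C6, N7 and C9. It has two bonds that the left-hand side lacks, C4-C9 and C6-C8, the same pair in both members. No bond is gone entirely. C4-C8, a triple bond on the left-hand side, is a double bond in the ring; the triple bond between the carbon and nitrogen of the ylide is a double bond there too, and the formal charges are gone. The changed group stands on neither C4 nor C8. It is bonded to the methylene carbon attached to C8, on the left-hand side in a chain on the alkyne and on the right-hand side in a side chain of the ring.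

Which member has the lower, that is the more negative, reaction energy is said only for differences above 1.0 kcal/mol; either member's reaction energy is a difference between the separate, relaxed molecules of the two sides: right-hand side less left-hand side; the level B3LYP-D3(BJ)/def2-SVP and the gas phase are common to the four reaction energies; the structures of reactants and products were optimised once, at B3LYP-D3(BJ)/def2-SVP, and their harmonic frequencies come from that level too; the conditions behind a free energy are an ideal gas at 1 atm for each molecule, and 298.15 K; two molecules end as one in both reactions: translation and rotation are given up for vibration, a loss of entropy that the free energy counts and the electronic energy does not.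

The methoxymethyl member has a reaction energy of -94.7 kcal/mol in electronic energy, the methoxycarbonyloxy member one of -96.7 kcal/mol, so that the methoxycarbonyloxy member lies 2.0 kcal/mol lower.

For the reaction energy in free energy the calculation returns -75.3 kcal/mol for the methoxymethyl member and -77.2 kcal/mol for the methoxycarbonyloxy member: a difference of 1.9 kcal/mol, and the methoxycarbonyloxy member lies lower.

The methoxycarbonyloxy member's reaction energy less the methoxymethyl member's equals the energy of an exchange on paper, in which the methoxycarbonyloxy member's reaction runs forwards and the methoxymethyl member's backwards.

The methoxymethyl member's reaction energy shifts by +19.4 kcal/mol between electronic energy and free energy; the methoxycarbonyloxy member's shifts by +19.5 kcal/mol; with its sign, the difference is -2.0 kcal/mol before and -1.9 kcal/mol after the change, 0.1 kcal/mol apart.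

For 175 pairs from 187 reactions of the class, signs aside, the median is 19.3 kcal/mol for a reaction energy's shift and 0.4 kcal/mol for a difference's change, and 0.8 kcal/mol bounds the change in eight pairs out of ten; for the 99 pairs that can be ranked in electronic energy, the ranking in free energy is the same in 82, reversed in none and too close to call in 17; that count includes this pair.

For one more pair from the class, the difference in electronic energy serves as the estimate in free energy, to within 0.8 kcal/mol eight times out of ten; the ranking is kept in 82 of 99 ranked pairs; the 0.4 kcal/mol of a difference compares with 19.3 kcal/mol for a reaction energy on its own: at least double; whether the harmonic treatment is right in itself, these counts do not say.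

Carried over unchanged, this pair's difference would be off by 0.1 kcal/mol, within the 0.8 kcal/mol allowed; the methoxycarbonyloxy member stays the lower member, in electronic energy and in free energy.

How often such an estimate holds was counted on some computed cases of the class; for further cases it may hold less often.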